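A student asks: what happens to the ring closure of this nitrile sulfide with a haloalkyne when bromine takes the place of chlorine on the alkyne?

Let us start with what the drawings show. In the nitrile sulfide `CCOc1cccc([C:2]#[N+:8][S-:7])c1`, C2 carries the aryl ring with its ethoxy group, C2 is joined to N8, and N8 is joined to S7. The bromoalkyne `[CH:4]#[C:5]Br` has bromine on C5 and hydrogen on C4, and in `[CH:4]#[C:5]Cl` chlorine stands on C5. The product `CCOc1cccc(-[c:2]2[n:8][s:7][cH:4][c:5]2Br)c1` has a five-membered ring. Two bonds form: C2-C5 and S7-C4. The one change, the halogen, sits directly on C5, an atom that gains a bond.

From these structures alone, one would expect the halogen to act by tuning the alkyne itself. The forecaster reasoned that chlorine would push its lone pairs into the carbon pi system more effectively than bromine, and that the chloroalkyne would then be less electrophilic at C4. It also expected the bromoalkyne to bend toward the geometry of the transition state at lower cost. Soft, polarizable bromine should also stabilise the sulfur lone pair as it arrives at the alkyne. The forecaster concluded that the bromo member should have the lower barrier, and it guessed a size for the gap.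

For the numbers, the level is ωB97M-V/def2-TZVP//B3LYP-D3(BJ)/def2-SVP in the gas phase and the energies are given in electronic energy, unless something else is named; a barrier is counted from the separated molecules. On the order of the two members: the blind forecast that the bromo member would have the lower barrier holds: the barrier in electronic energy above the separated molecules at ωB97M-V/def2-TZVP//B3LYP-D3(BJ)/def2-SVP in the gas phase for the bromo member, 11.7 kcal/mol, is lower than that for the chloro member, 12.8 kcal/mol. The blind forecast of 1.2 kcal/mol for the gap by which the bromo member would lie below the other, both barriers taken in electronic energy above the separated molecules at ωB97M-V/def2-TZVP//B3LYP-D3(BJ)/def2-SVP in the gas phase, came out 0.1 kcal/mol too large, which counts as a hit. From the chloro member to the bromo member, the barrier in electronic energy above the separated molecules at ωB97M-V/def2-TZVP//B3LYP-D3(BJ)/def2-SVP in the gas phase of the bromo member lies 1.1 kcal/mol below that of the chloro member.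

Now let us look at each transition state. Charges are IAO charges and bond orders are Wiberg bond orders in the IAO basis, at B3LYP-D3(BJ)/def2-SVP. To begin with the position on the path, the transition state is early in both members. C5 bears the halogen, and the bond to look at next is C2-C5, with S7-C4 beside it. At the transition state of the bromo member, S7-C4 and C2-C5 are about equally far along. At the transition state of the chloro member, S7-C4 and C2-C5 are about equally far along.

Setting the two structures side by side, the two members are about the same in the C2-C5 distance, the S7-C4 distance, the charge on C2, the charge on S7 and the charge on C4, all at the transition state. On the halogen-bearing carbon itself, the charge on C5 at the transition state of the chloro member, -0.16 e, is more positive than that at the transition state of the bromo member, -0.23 e.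

A second look at the barriers comes from the method used for the geometries: the barrier in electronic energy above the separated molecules at B3LYP-D3(BJ)/def2-SVP in the gas phase for the chloro member, 8.3 kcal/mol, and that for the bromo member, 7.6 kcal/mol, are about the same. And as for where the step ends, the reaction energy in electronic energy between the separate, relaxed molecules of the two sides at ωB97M-V/def2-TZVP//B3LYP-D3(BJ)/def2-SVP in the gas phase for the chloro member, -90.1 kcal/mol, and that for the bromo member, -89.7 kcal/mol, are about the same.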